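The forecaster's first thought on seeing `C[C@@]1(C=O)CO1` would be of a four-centre fragmentation. Let us put the labelled reaction on the board: `O=[CH:4][C@:2]1([CH3:1])CO1>>C1O[C:2]1=[CH2:1].O=[CH2:4]`. We read off the drawing that C2 is a ring carbon of the oxirane, that it bears the methyl carbon C1 and the formyl carbon C4, and that H1 sits on C1. Between reactant and products, C1-H1 breaks, C2-C4 breaks and C4-H1 forms. The drawn products are `[CH2:1]=[C:2]1CO1` and `[CH2:4]=O`. The reacting atoms C1, C2, C4 and H1 make a ring of four at the transition state.

Now the reasoning from the structures alone. The forecaster reasoned that the four atoms would have to fold into a tight rhombus with bent bonds. It reasoned that no roomier cyclic arrangement would be open, because the hydrogen should go to carbon and not to the carbonyl oxygen. The forecaster thought the formyl carbon would be a poor acceptor for such a hydrogen, and it thought the methyl hydrogen would not be acidic. The forecaster argued that a trigonal carbon in a three-membered ring should be costly, so the products should lie above the reactant. From all this the forecaster concluded that the barrier should be high. It expected a transition state that would look like the products, with C2-C4 largely severed and C1-H1 considerably stretched.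

Before we write any number on the board, we say whose numbers they are.

The energies at ωB97X-D3/def2-TZVP are electronic energies in the gas phase, each side as the set optimised it, the molecules of a side together as one complex: the energies and the saddle point come from the data set of Grambow, Pattanaik and Green, which checked that the motion of the imaginary mode fits the bonds that change and reports no path followed down from the saddle point. Ours, at B3LYP-D3(BJ)/def2-SVP on the set's geometries, are the bond orders (Wiberg, IAO basis), the IAO charges and any energy named at that level.

We begin with the geometry. For the two breaking bonds the calculation gives C1-H1 measuring 1.09 Å in the reactant and C2-C4 measuring 1.50 Å. The saddle point shows lengths of 1.21 Å for C4-H1 and 1.69 Å for C1-H1 and 1.70 Å for C2-C4 at the transition state. For the bond to the formyl carbon the calculation gives C4-H1 measuring 1.11 Å in the products' complex.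

Next we ask how far each bond has come in bond order. On the two bonds to hydrogen: C1-H1 has made 80% of its change in bond order at the transition state, and C4-H1 has made 71% of its change in bond order. On the carbon-carbon bond: C2-C4 has made 37% of its change in bond order. Comparing the two breaking bonds: at the transition state, C2-C4 is less advanced than C1-H1. The bond orders say it as well: the bond order of C1-H1 at the transition state, 0.19, is smaller than that of C2-C4, 0.62. For the bond that is drawn double in the product, the calculation gives a C1-C2 bond order of 1.20 at the transition state. On the whole set: the three forming and breaking bonds have made 63% of their change in bond order on average. The calculation also gives a synchronicity of 0.79 at the transition state.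

Then the energies. The calculation gives a barrier of 94.1 kcal/mol above the reactant. For the step as a whole it gives a reaction energy that comes to 38.9 kcal/mol. For the way back it gives a 55.2 kcal/mol reverse barrier above the products' complex.

Now we go through the items one by one. On the position of the saddle point: the blind forecast that the transition state would be late holds: the saddle point is late. On the methyl carbon-hydrogen bond: the blind forecast of 1.48 Å for C1-H1 at the transition state is 0.21 Å shorter than the calculated value. On the bond to the formyl carbon: the forecast of 2.15 Å for C2-C4 is 0.45 Å longer than the calculated value. On the height of the climb: the blind forecast of 78.0 kcal/mol for the barrier lies 16.1 kcal/mol under the calculated value.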